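Look first at what sits around this five-membered ring: a methyl group on the nitrogen, a fluorine on a carbon bonded to that nitrogen, and two carbonyl groups on adjacent ring carbons: `C[N:10]1[C:8](=[O:4])[C:6](=[O:9])[CH:7]=[C:3]1F>>C/[N:10]=[C:3](\F)[CH:7]=[C:6]=[O:9].[C-:8]#[O+:4]`. The step drawn here, read from left to right, is a loss of carbon monoxide from a pyrrole-2,3-dione to an imidoylketene.

What do you have on the left? Start at N10. It carries the methyl group and is bonded to two ring carbons, C8 and C3. C8 carries O4 as its carbonyl oxygen, and its ring neighbour C6 carries O9. Which carbon holds the fluorine? That is C3, and a double bond joins it to C7, the ring carbon that bears the hydrogen. Walk round the ring and you meet N10, C8, C6, C7 and C3, then N10 again.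

Which bonds must go? Look at C8: N10-C8 breaks and C8-C6 breaks, so the ring opens at two places and C8 is left with O4 alone.

What is new on the right? You now have two molecules. N10-C3 rises to a double bond, so N10 bears the methyl group and that double bond, and C3 keeps its fluorine. C7-C3 drops to a single bond and C6-C7 rises to a double bond, so C7 keeps its hydrogen and C6 is the ketene carbon, still bonded to O9. The second molecule is carbon monoxide, in which C8-O4 rises to a triple bond.

The geometries come from B3LYP-D3(BJ)/def2-SVP; the barriers, electronic energies in the gas phase, count from the reactant at its lowest located minimum. This step's barrier reads 35.4 kcal/mol at M06-2X/def2-TZVP and 35.5 kcal/mol at ωB97M-V/def2-TZVP, a move by +0.1 kcal/mol. Over 176 steps of the class, computed alike, that change has a median of +0.1 kcal/mol; its middle eight tenths run from -0.3 kcal/mol to +0.5 kcal/mol: this step lies inside that span. The class's median move, +0.1 kcal/mol, is small: what counts on a next step of this class computed alike is the allowance: the barrier at M06-2X/def2-TZVP with the median added came within 0.4 kcal/mol of the barrier at ωB97M-V/def2-TZVP in eight of ten or more of these steps. For this step the sum is 35.5 kcal/mol and the barrier at ωB97M-V/def2-TZVP 35.5 kcal/mol: 0.0 kcal/mol apart, within the allowance; with nothing added the two barriers lie 0.1 kcal/mol apart; this step is itself among the 176 steps counted.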